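`CC(C)(C)O[C:9]1=[CH:7][C:2](=O)[C@@H:1]1C`

Let us start with what the drawing gives us. The reactant is a four-membered ring. C1 bears the methyl group and one hydrogen, C2 bears the carbonyl oxygen, C7 bears one hydrogen and C9 bears the tert-butoxy group. C9 and C7 share the double bond of the ring, and C2 and C1 are the two neighbours joined across the far side of it.

Here is the step as drawn: `CC(C)(C)O[C:9]1=[CH:7][C:2](=O)[C@@H:1]1C>>CC(C)(C)O/[C:9](=[CH:1]/C)[CH:7]=[C:2]=O`. Reading across, C2-C1 breaks and the ring is gone. C9-C1 rises to a double bond, C2-C7 rises to a double bond, and C7-C9 drops to a single bond.

As drawn, from left to right, this step is an electrocyclic ring opening of a cyclobutenone to a vinylketene.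

So what stands open on our board? How high is the barrier of this step? And when somebody quotes that barrier, which kind of energy is behind the number? We have one saddle point here, and several correct numbers can be attached to it, so we take them in order.

Energies are given in electronic energy at ωB97M-V/def2-TZVP//B3LYP-D3(BJ)/def2-SVP in the gas phase, unless something else is named, and a barrier is counted from the reactant at its lowest located minimum. Our starting point is the bare electronic energy, where the calculation finds a 31.8 kcal/mol barrier in electronic energy above the reactant at its lowest located minimum at ωB97M-V/def2-TZVP//B3LYP-D3(BJ)/def2-SVP in the gas phase.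

Now we bring in the zero-point energy, and the step carries a 30.1 kcal/mol barrier in electronic energy with zero-point energy above the reactant at its lowest located minimum at ωB97M-V/def2-TZVP//B3LYP-D3(BJ)/def2-SVP in the gas phase.

The enthalpy of activation is the difference in enthalpy between the saddle point and the reactant. Writing the step in those terms, we have a 30.1 kcal/mol barrier in enthalpy above the reactant at its lowest located minimum at ωB97M-V/def2-TZVP//B3LYP-D3(BJ)/def2-SVP in the gas phase.

Free energy is the next entry on the board, and here we write a 30.1 kcal/mol barrier in free energy (harmonic, 1 atm) above the reactant at its lowest located minimum at ωB97M-V/def2-TZVP//B3LYP-D3(BJ)/def2-SVP in the gas phase.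

What about the treatment of the low modes? With that choice changed, the step stands at a 30.1 kcal/mol barrier in free energy (low modes after Grimme, 1 atm) above the reactant at its lowest located minimum at ωB97M-V/def2-TZVP//B3LYP-D3(BJ)/def2-SVP in the gas phase.

And the standard state? On the harmonic route, the calculation arrives at a 30.1 kcal/mol barrier in free energy (harmonic, 1 M) above the reactant at its lowest located minimum at ωB97M-V/def2-TZVP//B3LYP-D3(BJ)/def2-SVP in the gas phase. On the Grimme route, we note a 30.1 kcal/mol barrier in free energy (low modes after Grimme, 1 M) above the reactant at its lowest located minimum at ωB97M-V/def2-TZVP//B3LYP-D3(BJ)/def2-SVP in the gas phase.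

Written as one shift, going from electronic energy to free energy (low modes after Grimme, 1 M) at B3LYP-D3(BJ)/def2-SVP in the gas phase lowers the barrier, counted from the reactant at its lowest located minimum, by 1.7 kcal/mol.

Where does the step lead, once the ring has opened? The path ends with a reaction energy of 8.9 kcal/mol in electronic energy between the minima at the two ends of the path at ωB97M-V/def2-TZVP//B3LYP-D3(BJ)/def2-SVP in the gas phase. The calculation also gives a reaction energy of 6.8 kcal/mol in electronic energy between the minima at the two ends of the path at B3LYP-D3(BJ)/def2-SVP in the gas phase.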